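`[CH2:5]=[N+:8]=[N-:7].C[C:3]#[C:6]c1cccc(F)c1`

Notes to self, diazo step. Bonds to make: C5-C3 and N7-C6. No bond is drawn as breaking outright. C5-N8 drops to a single bond, and C3-C6, a triple bond in the alkyne, is drawn as a double bond in the ring. The whole step as drawn:

`[CH2:5]=[N+:8]=[N-:7].C[C:3]#[C:6]c1cccc(F)c1>>C[C:3]1=[C:6](c2cccc(F)c2)[N:7]=[N:8][CH2:5]1`

The step drawn here, read from left to right, is a 1,3-dipolar cycloaddition of a diazo compound to an alkyne.

Now the partners, atom by atom. In the diazo compound `[CH2:5]=[N+:8]=[N-:7]`, C5 is the methylene end, bonded to the central nitrogen N8, and N7 is the terminal nitrogen. Formal charges: plus on N8, minus on N7. In the alkyne `C[C:3]#[C:6]c1cccc(F)c1`, C3 carries the methyl group and C6 carries the fluorophenyl ring. The fluorine stands meta to the ring carbon bonded to C6, and no bond to it changes. So C5 ends up bonded to C3, and N7 to C6. In `C[C:3]1=[C:6](c2cccc(F)c2)[N:7]=[N:8][CH2:5]1` the ring holds five atoms, C3, C6, N7, N8 and C5, with the methyl group still on C3 and the fluorophenyl ring still on C6. Both nitrogens are neutral in that ring, so the formal charges of the diazo compound are gone.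

Open items for the path: the place of the transition state, its height, and the order in which the two new bonds change.

Here the level is B3LYP-D3(BJ)/def2-SVP in the gas phase, energies are told in electronic energy and a barrier is measured from the complex of the two partners, save where something else is named. The bond orders are of Wiberg's kind, in the IAO basis.

Two distances to track, C5-C3 and N7-C6: once 4% of the stretch of the path in which the bonds change lies behind, the electronic energy at B3LYP-D3(BJ)/def2-SVP in the gas phase has come to 13.8 kcal/mol above the complex of the two partners; C5-C3 measures 2.54 Å (bond order 0.08), N7-C6 measures 2.69 Å (0.05).

Do C5-C3 and N7-C6 change together or one after the other? Along the path N7-C6 lags behind C5-C3. Per bond, C5-C3 is half changed at 37% of the stretch of the path in which the bonds change, and N7-C6 is half changed at 60% of that stretch. Along the path the bonds change in one stage.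

Where does the transition state lie? The transition state is reached at 28% of the stretch of the path in which the bonds change. How high is the barrier at that point? The calculation gives a 20.4 kcal/mol barrier at B3LYP-D3(BJ)/def2-SVP in the gas phase, in electronic energy, above the complex of the two partners. Beside it goes a 22.5 kcal/mol barrier at ωB97M-V/def2-TZVP//B3LYP-D3(BJ)/def2-SVP in the gas phase, in electronic energy, above the complex of the two partners. How far have the two forming bonds come at the transition state? At the transition state the two forming bonds stand, on average, at 26% of their change in bond order; under 40% counts as early and over 60% as late, so it is early; the per cent of the stretch measures something else, the place on the way.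

Back to C5-C3 and N7-C6 at that spot: once 28% of the stretch of the path in which the bonds change lies behind, the electronic energy at B3LYP-D3(BJ)/def2-SVP in the gas phase has come to 20.4 kcal/mol above the complex of the two partners; C5-C3 measures 2.17 Å (bond order 0.34), N7-C6 measures 2.48 Å (0.20).

The path goes on beyond the point at 28% of that stretch: the energy there is still 68.2 kcal/mol above the minimum at the product end of the path. For the whole step the calculation has a reaction energy of -47.8 kcal/mol at B3LYP-D3(BJ)/def2-SVP in the gas phase, in electronic energy, between the minima at the two ends of the path.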